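Question: which bonds change in `CC(=O)OC[C:8]1([N+:1](=[O:5])[O-:2])CCCC[CH2:3]1>>CC(=O)OC[C:8]1=[CH:3]CCCC1.[N:1](=[O:5])[OH:2]`, and how high is the barrier of this step?

The reactant `CC(=O)OC[C:8]1([N+:1](=[O:5])[O-:2])CCCC[CH2:3]1` is a cyclohexane in which one ring carbon, C8, is quaternary: it bears the nitro group through C8-N1 and a methylene that carries an acetate ester through its oxygen. The ring neighbour C3 is a methylene, and H3 is one of its two hydrogens. Within the nitro group, N1 has a formal positive charge, O2 a formal negative charge, and O5 a double bond to N1.

The step drawn here, read from left to right, is a five-centre loss of nitrous acid from a nitroalkane.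

C3 and C8 are directly bonded, so the hydrogen and the nitro group leave neighbouring carbons. Two bonds break, C3-H3 and C8-N1, and one forms, O2-H3: the hydrogen taken from C3 ends on an oxygen of the group that leaves C8. The C3-C8 bond rises to a double bond. The organic product `CC(=O)OC[C:8]1=[CH:3]CCCC1` is a cyclohexene with this new double bond, and in it C8 bears the ester-carrying methylene while C3 bears one hydrogen. The second product `[O:5]=[N:1][OH:2]` is nitrous acid, with the former H3 on O2 and the formal charges on N1 and O2 gone.

Both barriers start from the reactant at its lowest located minimum; B3LYP-D3(BJ)/def2-SVP is the level of geometries, harmonic frequencies and energies alike; the gas is ideal, 1 atm, 298.15 K; in this class one molecule passes through the saddle point. The Gibbs free energy of activation is the electronic barrier plus the changes in zero-point energy and thermal enthalpy, plus the entropy term, which is minus the temperature times the change in entropy. This step's barrier is 44.7 kcal/mol in electronic energy and 37.9 kcal/mol in free energy: a correction of -6.8 kcal/mol. With 94 of the class's steps counted the median correction is -5.3 kcal/mol; four in five range from -6.4 kcal/mol to -4.5 kcal/mol; the step told here lies under that range. The rule to carry over: electronic barrier less 5.3 kcal/mol gives the barrier in free energy, within 1.1 kcal/mol for at least four in five counted steps. Here: 44.7 kcal/mol less 5.3 kcal/mol leaves 39.4 kcal/mol, against 37.9 kcal/mol computed: 1.5 kcal/mol apart, outside the margin.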